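`CC(C)[C@]1(C)C[C@@H:6]2[CH:5]=[N:1][C@H:9]1[N:3]=[N:4]2`

Notes to self on this step. C6-N4 and N3-C9 have to break, and no new bond forms anywhere in the drawn reaction: `CC(C)[C@]1(C)C[C@@H:6]2[CH:5]=[N:1][C@H:9]1[N:3]=[N:4]2>>CC(C)[C@]1(C)C[CH:6]=[CH:5][N:1]=[CH:9]1.[N:4]#[N:3]`. The other changes are changes of order. N4-N3 rises to a triple bond and leaves as dinitrogen. C6-C5 rises to a double bond, C9-N1 rises to a double bond, and N1-C5 drops to a single bond. Reading the reactant `CC(C)[C@]1(C)C[C@@H:6]2[CH:5]=[N:1][C@H:9]1[N:3]=[N:4]2`: C6 and C9 are bridgeheads, joined by three bridges. One bridge is the nitrogen pair N3 and N4, one is C5 with N1, and the third is a two-carbon bridge that carries the methyl and isopropyl groups. What remains once the nitrogen pair has gone is one six-membered ring, `CC(C)[C@@]1(C)C=NC=CC1`, beside `N#N`.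

The saddle point and the minima on both sides were optimised at B3LYP-D3(BJ)/def2-SVP, and every other level here is a single point on those geometries. So the open questions are these: how high is the barrier to losing dinitrogen, how much energy does the step release, and how far do those numbers differ from level to level?

Convention for these notes: unless something else is named, an energy here is an electronic energy at B3LYP-D3(BJ)/def2-SVP in the gas phase, and a barrier is counted from the reactant at its lowest located minimum. For the loss of dinitrogen, the calculation gives an 8.0 kcal/mol barrier in electronic energy above the reactant at its lowest located minimum at B3LYP-D3(BJ)/def2-SVP in the gas phase. For the overall step, the same geometries yield a reaction energy of -30.0 kcal/mol in electronic energy between the separate, relaxed molecules of the two sides at B3LYP-D3(BJ)/def2-SVP in the gas phase.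

Now the single points, one basis set after the other, starting with B3LYP-D3(BJ)/6-31G(d). The saddle point now stands at a 7.7 kcal/mol barrier in electronic energy above the reactant at its lowest located minimum at B3LYP-D3(BJ)/6-31G(d)//B3LYP-D3(BJ)/def2-SVP in the gas phase. The overall step comes out with a reaction energy of -28.2 kcal/mol in electronic energy between the separate, relaxed molecules of the two sides at B3LYP-D3(BJ)/6-31G(d)//B3LYP-D3(BJ)/def2-SVP in the gas phase. Set against B3LYP-D3(BJ)/def2-SVP, B3LYP-D3(BJ)/6-31G(d)//B3LYP-D3(BJ)/def2-SVP moves the barrier, counted from the reactant at its lowest located minimum, by 0.3 kcal/mol, which counts as about the same, both in electronic energy in the gas phase.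

What about the next basis set? The computed answer is a 6.5 kcal/mol barrier in electronic energy above the reactant at its lowest located minimum at B3LYP-D3(BJ)/def2-TZVP//B3LYP-D3(BJ)/def2-SVP in the gas phase. The overall step then has a reaction energy of -36.3 kcal/mol in electronic energy between the separate, relaxed molecules of the two sides at B3LYP-D3(BJ)/def2-TZVP//B3LYP-D3(BJ)/def2-SVP in the gas phase. Set against B3LYP-D3(BJ)/def2-SVP, B3LYP-D3(BJ)/def2-TZVP//B3LYP-D3(BJ)/def2-SVP lowers the barrier, counted from the reactant at its lowest located minimum, by 1.4 kcal/mol, both in electronic energy in the gas phase.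

Then comes M06-2X/6-31G(d), on the same structures. The saddle point opens this group with a 10.8 kcal/mol barrier in electronic energy above the reactant at its lowest located minimum at M06-2X/6-31G(d)//B3LYP-D3(BJ)/def2-SVP in the gas phase. For the overall step, the entry is a reaction energy of -28.7 kcal/mol in electronic energy between the separate, relaxed molecules of the two sides at M06-2X/6-31G(d)//B3LYP-D3(BJ)/def2-SVP in the gas phase. Set against B3LYP-D3(BJ)/def2-SVP, M06-2X/6-31G(d)//B3LYP-D3(BJ)/def2-SVP raises the barrier, counted from the reactant at its lowest located minimum, by 2.8 kcal/mol, both in electronic energy in the gas phase.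

Second in this group, the loss of dinitrogen costs a 10.2 kcal/mol barrier in electronic energy above the reactant at its lowest located minimum at M06-2X/6-311+G(d,p)//B3LYP-D3(BJ)/def2-SVP in the gas phase. The overall step carries a reaction energy of -33.4 kcal/mol in electronic energy between the separate, relaxed molecules of the two sides at M06-2X/6-311+G(d,p)//B3LYP-D3(BJ)/def2-SVP in the gas phase. Set against B3LYP-D3(BJ)/def2-SVP, M06-2X/6-311+G(d,p)//B3LYP-D3(BJ)/def2-SVP raises the barrier, counted from the reactant at its lowest located minimum, by 2.2 kcal/mol, both in electronic energy in the gas phase.

The last single point puts the saddle point at a 9.9 kcal/mol barrier in electronic energy above the reactant at its lowest located minimum at M06-2X/def2-TZVP//B3LYP-D3(BJ)/def2-SVP in the gas phase. Its entry for the overall step is a reaction energy of -35.2 kcal/mol in electronic energy between the separate, relaxed molecules of the two sides at M06-2X/def2-TZVP//B3LYP-D3(BJ)/def2-SVP in the gas phase. Set against B3LYP-D3(BJ)/def2-SVP, M06-2X/def2-TZVP//B3LYP-D3(BJ)/def2-SVP raises the barrier, counted from the reactant at its lowest located minimum, by 2.0 kcal/mol, both in electronic energy in the gas phase.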